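The step under discussion is `[BH3-:6][NH3+:4].Fc1ccc(C[CH:9]=[O:8])cc1>>[BH2:6][NH2:4].Fc1ccc(C[CH2:9][OH:8])cc1`. Its groups can be read from the drawn structures alone. On one side stands ammonia borane, `[BH3-:6][NH3+:4]`: B6 bears three hydrogens, among them H6; N4 bears three hydrogens, among them H4; and a single bond joins B6 to N4, with a formal negative charge on B6 and a formal positive charge on N4. On the other side stands the aldehyde `Fc1ccc(C[CH:9]=[O:8])cc1`: C9 carries one hydrogen and a double bond to O8, and its remaining neighbour is a methylene group. That methylene group stands between C9 and a benzene ring, so the ring is not joined directly to C9. The ring is six-membered and bears a fluorine atom para to the methylene group. O8 has no neighbour other than C9.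

Setting the two sides of the arrow against each other gives the bookkeeping of the step. Ammonia borane ends as the aminoborane `[BH2:6][NH2:4]`, with two hydrogens on B6, two on N4, and neither formal charge left. The aldehyde ends as the alcohol `[OH:8][CH2:9]Cc1ccc(F)cc1`, where C9 bears the former H6 and O8 bears the former H4. Each partner thus takes part through two adjacent atoms: B6 and N4 give up one hydrogen each, and C9 and O8 receive one each. H6 travels from boron to carbon, and H4 from nitrogen to oxygen. Two bonds to hydrogen break and two form, all in this one step. The calculation places one saddle point on this path.

Energies are electronic, at B3LYP-D3(BJ)/def2-SVP; the barrier is counted from the complex of the two partners; each number in a solvent rests on single points at the gas-phase geometries and is set against the gas phase; 0.5 kcal/mol or less counts as about the same. The calculation finds for this exchange of hydrogens a barrier of 9.2 kcal/mol in the gas phase. In the conductor-like model acetonitrile raises the barrier by 4.5 kcal/mol and toluene raises it by 2.5 kcal/mol. C9 carries one hydrogen in the aldehyde as drawn and two in the alcohol. In SMD acetonitrile raises the barrier by 6.1 kcal/mol and toluene raises it by 2.8 kcal/mol. As drawn, B6-N4 is a single bond on both sides of the arrow. For acetonitrile SMD leaves the barrier 1.6 kcal/mol above the conductor-like model's, the larger of the two gaps between the models. By charge is meant the IAO charge. The named atoms are B6 and N4 of ammonia borane, C9 and O8 of the aldehyde group, and the two hydrogens H4 and H6: H4-N4 and B6-H6 break, H4-O8 and H6-C9 form, and C9-O8 drops to a single bond. The named atoms bear 0.12 e less charge, whatever its sign, at the transition state than at the reactant end of the path. Take 100 steps computed alike whose named atoms bear over 0.10 e less charge, signs aside, at the transition state: acetonitrile in the conductor-like model lowers the barrier in 31 of them, leaves it about the same in 35 and raises it in 34; this step is among the 34 with the higher barrier; in SMD acetonitrile raises this step's barrier.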